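`C[C:1]#[C:6]C.Fc1c(F)c(F)c([S:8][OH:4])c(F)c1F>>C/[CH:1]=[C:6](\C)[S@:8](c1c(F)c(F)c(F)c(F)c1F)=[O:4]`

`C[C:1]#[C:6]C.FC(F)[S:8][OH:4]>>C/[CH:1]=[C:6](\C)[S@:8](C(F)F)=[O:4]`

As drawn, from left to right, either reaction is a syn addition of a sulfenic acid to an alkyne over five centres, giving the vinyl sulfoxide.

The one change between the two drawings is the group on S8. In the pentafluorophenyl member that group is a benzene ring carrying five fluorine atoms, joined to S8 through the one ring carbon that has no fluorine. In the difluoromethyl member it is a single carbon carrying two fluorine atoms and one hydrogen. In both, the group sits directly on S8, and S8 is a reacting atom: it gains a bond in the reaction. The group's own bonds stay as drawn.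

The rest is common to both members. One reactant is a four-carbon alkyne, with the triple bond between C1 and C6 and a methyl group on each of those two carbons. The other is the sulfenic acid, in which S8 is bonded to O4 and O4 to H4. Two bonds form and one breaks: C1-H4 forms, C6-S8 forms, and O4-H4 breaks. The five centres are C1, C6, S8, O4 and H4. The alkyne's triple bond becomes a double bond, and the sulfur-oxygen bond is drawn double in the product. Each product is a vinyl sulfoxide: C1 carries the former H4 and a methyl group, C6 carries a methyl group and S8, and S8 carries O4 and the group that differs between the members.

Both levels use one set of geometries, optimised at B3LYP-D3(BJ)/def2-SVP; at 1.0 kcal/mol or less a gap counts as too close to call; the barriers are given in electronic energy, in the gas phase; the zero of both barriers is the separated molecules.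

At B3LYP/def2-SVP the barrier is 20.6 kcal/mol for the pentafluorophenyl member and 18.3 kcal/mol for the difluoromethyl member: the two lie 2.3 kcal/mol apart, and the difluoromethyl member has the lower barrier.

At B3LYP-D3(BJ)/def2-SVP one finds a barrier of 12.9 kcal/mol for the pentafluorophenyl member and of 11.9 kcal/mol for the difluoromethyl member, a gap of 1.0 kcal/mol: too close to call.

The pentafluorophenyl member's barrier moves by -7.7 kcal/mol from B3LYP/def2-SVP to B3LYP-D3(BJ)/def2-SVP, the difluoromethyl member's by -6.4 kcal/mol: the gap (the difluoromethyl member's barrier less the pentafluorophenyl member's) goes from -2.3 kcal/mol to -1.0 kcal/mol and so moves by 1.3 kcal/mol.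

Among 212 counted pairs that 169 reactions of the class form, a gap moves by 0.5 kcal/mol in the median where a barrier moves by 6.9 kcal/mol (sizes alone), and by 1.2 kcal/mol or less in eight pairs of ten; where the gap is called at B3LYP/def2-SVP, in 98 pairs, the order holds at B3LYP-D3(BJ)/def2-SVP in 79, turns in none and is too close to call in 19; this pair is one of those counted.

Turning to a further pair of the class, the gap at B3LYP-D3(BJ)/def2-SVP is estimated as the gap at B3LYP/def2-SVP, plus or minus 1.2 kcal/mol in eight cases of ten; against a gap's 0.5 kcal/mol, a barrier's own median move is 6.9 kcal/mol: twice as much or more; how true either level is lies outside these numbers.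

This pair's own move of the gap, 1.3 kcal/mol, lies beyond the 1.2 kcal/mol that covers eight cases of ten; the order of the two is called at B3LYP/def2-SVP and too close to call at B3LYP-D3(BJ)/def2-SVP.

How often such an estimate holds was counted on some computed cases of the class; for further cases it may hold less often.

With the geometries unchanged, a better level, ωB97M-V/def2-TZVP, gives barriers of 19.2 kcal/mol for the pentafluorophenyl member and 19.0 kcal/mol for the difluoromethyl member.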